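`C[S@:4](=[O:1])[CH2:3][CH2:8]C(F)(F)F>>C[S:4][OH:1].FC(F)(F)[CH:8]=[CH2:3]`

`C[S@:4](=[O:1])[CH2:3][CH2:8]CCl>>C[S:4][OH:1].ClC[CH:8]=[CH2:3]`

Read from left to right, both reactions drawn here are of one class: each is a sulfoxide syn elimination.

The single change between the two structures lies at C8: the 3,3,3-trifluoropropyl member carries a trifluoromethyl group on that carbon, and the 3-chloropropyl member carries a chloromethyl group there. Each molecule is a methyl sulfoxide: S4 bears a methyl group, O1 and C3, and C3 is a methylene joined to C8, which also bears H8. In both reactions H8-O1 forms, H8-C8 breaks and C3-S4 breaks, C8-C3 rises to a double bond, and S4-O1 drops to a single bond. The changed group stands on an atom that loses a bond, and that atom is next to C3, which loses a bond as well. Both reactions yield methanesulfenic acid, in which S4 holds its methyl group and O1, and O1 holds the former H8. The second product of each is an alkene that keeps the changed group on C8.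

For either member a barrier is the height above the reactant at its lowest located minimum; both levels are asked on one set of geometries, optimised at B3LYP-D3(BJ)/def2-SVP; the numbers compared are electronic energies in the gas phase; gaps of 1.0 kcal/mol or less are left uncalled. At B3LYP-D3(BJ)/def2-SVP the calculation gives 22.9 kcal/mol for the 3,3,3-trifluoropropyl member and 24.4 kcal/mol for the 3-chloropropyl member: the 3,3,3-trifluoropropyl member has the lower one, by 1.5 kcal/mol. For the 3,3,3-trifluoropropyl member the barrier at B3LYP-D3(BJ)/def2-TZVP is 30.1 kcal/mol, for the 3-chloropropyl member it is 30.9 kcal/mol; at 0.8 kcal/mol apart the two are too close to call. With the change of level the 3,3,3-trifluoropropyl member's barrier moves by +7.2 kcal/mol and the 3-chloropropyl member's by +6.5 kcal/mol; with its sign, as the 3-chloropropyl member's barrier less the 3,3,3-trifluoropropyl member's, the gap reads +1.5 kcal/mol and then +0.8 kcal/mol: a move of 0.7 kcal/mol. Among 74 counted pairs that 69 reactions of the class form, a barrier's move has a median size of 6.2 kcal/mol, a gap's move one of 0.7 kcal/mol, and eight of ten gaps move by no more than 1.5 kcal/mol; among the 59 pairs with a called gap at B3LYP-D3(BJ)/def2-SVP the order is the same at B3LYP-D3(BJ)/def2-TZVP for 54, the other way round for none and too close to call for 5; this pair is among those counted. Turning to a further pair of the class, the gap at B3LYP-D3(BJ)/def2-SVP stands for the gap at B3LYP-D3(BJ)/def2-TZVP, give or take 1.5 kcal/mol in eight cases of ten; a single barrier is another matter: its median move, 6.2 kcal/mol, is at least twice the gap's, 0.7 kcal/mol; how true either level is lies outside these numbers. For this pair the gap's move is 0.7 kcal/mol: within the 1.5 kcal/mol of eight in ten; the order of the two is called at B3LYP-D3(BJ)/def2-SVP and too close to call at B3LYP-D3(BJ)/def2-TZVP.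

How often such an estimate holds was counted on some computed cases of the class; for further cases it may hold less often.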